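Let us read the changing bonds straight off the drawing: `C=[C:8](O)[N:9](C)N[CH:1]=[O:7]>>C=[C:8](O)[O:7][CH:1]1N[N:9]1C`. On the left we have a formyl hydrazide whose methylated nitrogen carries a hydroxy-substituted vinyl group; on the right a three-membered ring of one carbon and two nitrogens, with the vinyl group now on oxygen. N9-C1 forms, C8-O7 forms, N9-C8 breaks, and C1-O7 drops to a single bond. The reacting atoms make a ring of four atoms at the transition state.

In the order reactant end of the path, transition state, product end, the bonds that change have these Wiberg orders (IAO basis, at B3LYP-D3(BJ)/def2-SVP): N9-C1 0.02, 0.89, 0.97; C8-O7 0.00, 0.44, 0.95; N9-C8 1.05, 0.43, 0.00; C1-O7 1.81, 1.17, 1.01.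

N9-C1 joins the methylated nitrogen to the formyl carbon and closes the small ring, while C8-O7 ties the formyl oxygen to the vinyl carbon that bears the hydroxyl group. In the calculation, of the bonds that form or break, N9-C1, which forms, has come furthest at the transition state, 91% of its change in bond order, and C8-O7, which forms, least, 46%.

Atom by atom, the IAO charge, at B3LYP-D3(BJ)/def2-SVP, in e at the reactant end of the path, the transition state, the product end: C1 0.30, 0.29, 0.26; O7 -0.42, -0.52, -0.34; C8 0.30, 0.41, 0.38; N9 -0.13, -0.07, -0.19.

O7 is the carbonyl oxygen of the formyl group on the left and the bridging ether oxygen on the right. We see that O7 is more negative at the transition state than at either end of the path: by 0.10 e than at the reactant end, by 0.18 e than at the product end. C8 is the vinyl carbon that carries the hydroxyl group and exchanges its nitrogen neighbour for oxygen. For this atom we read that among the labelled atoms C8 has become more positive by 0.11 e on the way to the transition state, more than any other. Signs left aside, there is more charge on the labelled atoms at the transition state than at the reactant end of the path or at the product end.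

Added up over the changing bonds that end at one atom, the Wiberg orders at the reactant end of the path, at the transition state and at the product end come to: O7 (C8-O7 and C1-O7): 1.81, 1.61, 1.96, lowest at the transition state; C8 (C8-O7 and N9-C8): 1.05, 0.87, 0.95, at the transition state neither lowest nor highest by as much as 0.10. Where a labelled atom with two or more changing bonds is more negative at the transition state than at either end of the path, the sum of these bonds' orders is lowest at the transition state, by 0.10 or more against both ends, in 95 of every 100 such atoms in the steps computed for this set as this one was, neither lowest nor highest by that much in 5, and highest in 0; O7 belongs to the 95 with the lowest sum at the transition state.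

For the passage of the vinyl group from N9 to O7 the calculation gives an 87.0 kcal/mol barrier in electronic energy above the minimum at the reactant end of the path at ωB97M-V/def2-TZVP//B3LYP-D3(BJ)/def2-SVP in the gas phase.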